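`CC[C:9]#[N+:4][O-:3].C[C:2]#[C:8]Br>>CC[c:9]1[n:4][o:3][c:2](C)[c:8]1Br`

`Fc1cccc([C:9]#[N+:4][O-:3])c1.C[C:2]#[C:8]Br>>C[c:2]1[o:3][n:4][c:9](-c2cccc(F)c2)[c:8]1Br`

One class holds both reactions shown: taken from left to right as drawn, either one is a 1,3-dipolar cycloaddition of a nitrile oxide to an alkyne.

One group separates the ethyl member from the 3-fluorophenyl member: the group on C9, an ethyl group in the one and a 3-fluorophenyl group in the other. On the left-hand side of each stand two molecules. One is the nitrile oxide, in which C9 is triple-bonded to N4, and N4, with a formal positive charge, carries O3, with a formal negative charge. The other is the alkyne, the same in both members, with a methyl group on C2 and a bromine atom on C8. On the right-hand side of each stands one molecule, with a five-membered ring of C9, N4, O3, C2 and C8 and no formal charges. For both members, the right-hand side has two bonds that the left-hand side has not: C9-C8 and O3-C2. The triple bonds C9-N4 and C8-C2 are gone; those atoms stay joined as bonds of the ring. The changed group is bonded directly to C9 on both sides, and C9 is an atom whose bonds change: on the left-hand side it is the carbon end of the nitrile oxide, on the right-hand side a ring atom between N4 and C8. In the 3-fluorophenyl member, the fluorine atom stands on the phenyl ring, at the meta position to the carbon bonded to C9.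

The four numbers rest on the structures optimised at B3LYP-D3(BJ)/def2-SVP, on which the harmonic frequencies are computed at the same level; a reaction energy is, for both members, the difference between the separate, relaxed molecules of the two sides, left-hand side subtracted from right-hand side; the reaction energies compared come from the single level B3LYP-D3(BJ)/def2-SVP, for the gas phase; lower means more negative or less positive, and a lower member is named only where the two differ by more than 1.0 kcal/mol; the conditions behind a free energy are an ideal gas at 1 atm for each molecule, and 298.15 K; a product that is one molecule has less free motion than the two reactants had, and only the free energy counts that loss of entropy. The ethyl member has a reaction energy of -85.2 kcal/mol in electronic energy, the 3-fluorophenyl member one of -83.4 kcal/mol, so that the ethyl member lies 1.8 kcal/mol lower. The reaction energies in free energy are -68.2 kcal/mol (the ethyl member) and -66.5 kcal/mol (the 3-fluorophenyl member): a difference of 1.7 kcal/mol, and the ethyl member lies lower. Run the 3-fluorophenyl member's reaction forwards and the ethyl member's backwards, on paper: the energy of that exchange is the 3-fluorophenyl member's reaction energy less the ethyl member's. The step from electronic energy to free energy changes the reaction energy of the ethyl member by +17.0 kcal/mol and that of the 3-fluorophenyl member by +16.9 kcal/mol; that takes the difference from +1.8 kcal/mol to +1.7 kcal/mol: a change of 0.1 kcal/mol. In this class, where 245 pairs of 172 reactions are counted, 0.7 kcal/mol is the median size of a difference's change, 17.8 kcal/mol that of a reaction energy's shift; in eight pairs out of ten the change is 1.3 kcal/mol or less; of 156 pairs with a lower member in electronic energy, that member is still the lower in free energy in 143, the other one in none, and the call is too close in 13; the pairs counted for the class include this pair. Looking ahead to the next pair of this class, the difference in electronic energy is kept as the estimate in free energy, with 1.3 kcal/mol either way covering eight cases out of ten; in 143 of the 156 ranked pairs the lower member stays the same; a difference changes by 0.7 kcal/mol in the median, a reaction energy on its own shifts by 17.8 kcal/mol: at least twice as much; whether the harmonic treatment is right in itself, these counts do not say. This pair's own difference changes by 0.1 kcal/mol between the two settings, within the rule's 1.3 kcal/mol; in electronic energy as in free energy, the lower reaction energy belongs to the ethyl member.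

How often such an estimate holds was counted on some computed cases of the class; for further cases it may hold less often.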